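Which bonds have to be made and broken in `CCOC(=O)C[CH2:6][C:3](=O)[N:4]=[N+:2]=[N-:8]>>CCOC(=O)C[CH2:6][N:4]=[C:3]=O.[N:2]#[N:8]`? The step drawn here, read from left to right, is a Curtius rearrangement. Count with me, and you find one bond to form and two to break. C6-N4 forms. C6-C3 breaks, and N4-N2 breaks. Two further bonds change their order: C3-N4, drawn single on the left, rises to a double bond, and N2-N8, drawn double on the left, rises to a triple bond.

What is the molecule on the left? It is an acyl azide with an ethyl ester at the other end of its chain. Read it from the reacting end. N8 is the terminal nitrogen and bears a formal negative charge. N2, the middle nitrogen, bears a formal positive charge and is double-bonded to both N8 and N4. N4 has two neighbours, N2 and C3. C3 is a carbonyl carbon: it holds its oxygen by a double bond, with N4 on one side and C6 on the other. And C6? It is a methylene carbon with two hydrogens, and its remaining bond runs to a second methylene carbon, which is attached to the carbonyl carbon of the ester group. You will find none of the ester's bonds among the changes.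

What do you have on the right? Two molecules. One is dinitrogen, `[N:2]#[N:8]`, built from N2 and N8. The other is the isocyanate `CCOC(=O)C[CH2:6][N:4]=[C:3]=O`: C6 now bears N4, and C3 stands between N4 and its oxygen, with a double bond to each.

The geometries come from B3LYP-D3(BJ)/def2-SVP; the barriers, electronic energies in the gas phase, count from the reactant at its lowest located minimum. From B3LYP/def2-SVP to B3LYP-D3(BJ)/def2-SVP this step's barrier goes from 37.7 kcal/mol to 37.5 kcal/mol: by -0.2 kcal/mol. In its class, 203 steps computed alike, the same change comes to +0.3 kcal/mol in the median and to between -0.2 kcal/mol and +0.6 kcal/mol in eight of ten: this step lies at the lower edge of that span. Between B3LYP/def2-SVP and B3LYP-D3(BJ)/def2-SVP the class's median move is small, +0.3 kcal/mol: on a next step of this class computed alike it is the allowance that counts: 0.5 kcal/mol around the barrier at B3LYP/def2-SVP with the median added, as in eight of ten or more of these steps. Held against this step: the sum, 38.0 kcal/mol, lies 0.5 kcal/mol from the barrier at B3LYP-D3(BJ)/def2-SVP, 37.5 kcal/mol: inside the allowance. On the same geometries the more reliable ωB97M-V/def2-TZVP gives this step a barrier of 29.4 kcal/mol.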